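Looking at `[CH:3]#[N+:4][NH-:9].Fc1ccccc1[C:6]#[CH:2]>>Fc1ccccc1-[c:6]1[cH:3][n:4][nH:9][cH:2]1`, the forecaster thought of a high-energy linear dipole, ready to react. The step drawn here, read from left to right, is a 1,3-dipolar cycloaddition of a nitrile imine to an alkyne. Partner A is `[CH:3]#[N+:4][NH-:9]`, which bears C3, N4 and N9, and partner B is `[CH:2]#[C:6]c1ccccc1F`, which bears C2 and C6.

Let us read the board slowly. C3 and N9 are the two ends of partner A, with N4 between them, and C2 and C6 are the two alkyne carbons of partner B. C6 carries the fluorophenyl ring, and C2 carries a hydrogen. C3-C6 and N9-C2 form, and a ring of five atoms closes.

We stay with the forecaster's reasoning for a moment, before any number comes in. The forecaster reasoned that the terminal carbon C2 would be the easier end to reach. It thought that C6 would hold back under its fluorophenyl ring. So N9-C2 should be the shorter forming bond at the transition state, and C3-C6 should stay the longer one. The forecaster expected both bonds to be still long at that point, with the alkyne nearly linear. It concluded that the transition state would be early. The forecaster reasoned that the reactivity of the dipole would keep the barrier down.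

Now we turn to the calculation, and we begin with the two forming bonds. The optimised saddle point has C3-C6 at 2.37 Å at the transition state. The forecast of 2.45 Å for C3-C6 proved 0.08 Å too long, which counts as a hit. We move across the ring to the other forming bond, and here the structure has N9-C2 at 2.32 Å. The forecast of 2.20 Å for N9-C2 proved 0.12 Å too short, which counts as a hit. For scale, we write beside these C3-C6 at 1.43 Å at the product end of the path and N9-C2 at 1.36 Å.

How far have the bonds come at this point? Bond orders are Wiberg bond orders in the IAO basis and charges are IAO charges, at B3LYP-D3(BJ)/def2-SVP. On the board we put C3-C6 with a bond order of 0.22 at the transition state and N9-C2 with a bond order of 0.24. Beside them we write N4-N9 with a bond order of 1.47, C3-N4 with a bond order of 2.17 and C6-C2 with a bond order of 2.57. Along the path the bonds change in one stage. C3-C6 has covered 17% of the way to its product bond order at the transition state, and N9-C2 has covered 18% of the way to its product bond order. The two forming bonds have made 17% of their change in bond order on average. The blind forecast that the transition state would be early holds: the transition state is early.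

What about the electrons passing between the two molecules? We start from the frontier orbitals, and the first column on the board holds the HOMO of partner A at -6.5 eV at B3LYP-D3(BJ)/def2-SVP and the LUMO of partner A at -0.7 eV at B3LYP-D3(BJ)/def2-SVP. The second column holds the HOMO of partner B at -6.7 eV at B3LYP-D3(BJ)/def2-SVP and the LUMO of partner B at -1.3 eV at B3LYP-D3(BJ)/def2-SVP. The gap from the HOMO of partner A to the LUMO of partner B at B3LYP-D3(BJ)/def2-SVP, 5.2 eV, is smaller than the gap from the HOMO of partner B to the LUMO of partner A at B3LYP-D3(BJ)/def2-SVP, 6.0 eV. Then we look at the charge itself. Partner A has given up 0.07 e of charge at the transition state, and partner B has taken up 0.07 e of charge at the transition state.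

We come to the energies last, and the convention goes up on the board with them. Unless the sentence names something else, read every energy as enthalpy at ωB97M-V/def2-TZVP on geometries from B3LYP-D3(BJ)/def2-SVP in the gas phase and every barrier as measured from the complex of the two partners. For the whole path, the calculation gives a -102.2 kcal/mol reaction energy at ωB97M-V/def2-TZVP//B3LYP-D3(BJ)/def2-SVP in the gas phase, in enthalpy, between the minima at the two ends of the path.

What does it cost to bring the two molecules to the saddle point? The bill opens with an electronic distortion energy of partner A of 10.9 kcal/mol at B3LYP-D3(BJ)/def2-SVP in the gas phase. Its second entry is an electronic distortion energy of partner B of 6.6 kcal/mol at B3LYP-D3(BJ)/def2-SVP in the gas phase. Against these two entries stands an electronic interaction energy of -10.7 kcal/mol between the two distorted partners at the transition state at B3LYP-D3(BJ)/def2-SVP in the gas phase. The 10.9 kcal/mol of electronic energy to distort partner A, the 6.6 kcal/mol of electronic energy to distort partner B and the electronic interaction energy of -10.7 kcal/mol between them add up to the barrier of 6.8 kcal/mol in electronic energy above the separated molecules at B3LYP-D3(BJ)/def2-SVP in the gas phase.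

One number remains for us to write down, and the climb comes out as a 13.2 kcal/mol barrier at ωB97M-V/def2-TZVP//B3LYP-D3(BJ)/def2-SVP in the gas phase, in enthalpy, above the complex of the two partners. The blind forecast of 9.5 kcal/mol for the barrier in enthalpy above the complex of the two partners at ωB97M-V/def2-TZVP//B3LYP-D3(BJ)/def2-SVP in the gas phase proved 3.7 kcal/mol too low.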